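`CC(=O)/[CH:8]=[N+:5](\C)[CH2-:9].C[C:4]#[C:1]C(F)F`

If five partners differ at one position only, what changes from member to member along with the height of the barrier?

To ask that properly, one has to know the reaction itself. One partner is the same throughout, `[CH2-]/[N+](C)=C/C(C)=O`: a nitrogen with a positive formal charge that bears a methyl group, a methylene end with a negative formal charge, and a carbon joined to the nitrogen by a double bond, which carries an acetyl group. The other partner is a carbon-carbon triple bond with a methyl group on one end, C4, and the varied group on the other end, C1. The difluoromethyl member is drawn as `CC(=O)/[CH:8]=[N+:5](\C)[CH2-:9].C[C:4]#[C:1]C(F)F>>CC(=O)[C@H:8]1[N:5](C)[CH2:9][C:4](C)=[C:1]1C(F)F`. Two bonds form, C8-C1 and C9-C4, and as drawn no bond breaks. The drawn product holds a five-membered ring with one nitrogen in it, the C8-N5 double bond has become a single bond, and the triple bond has become the double bond of that ring.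

What differs, and how close does it stand to the new bonds? The varied group sits on C1, the atom that bonds to C8. In two members a saturated carbon links the group to C1: the difluoromethyl member, `C[C:4]#[C:1]C(F)F`, has two fluorines on that carbon, and the cyanomethyl member, `C[C:4]#[C:1]CC#N`, has a cyano group on it. In the other three a five-membered ring is bonded to C1 directly. In the oxazol-2-yl member, `C[C:4]#[C:1]c1ncco1`, the attached ring carbon stands between oxygen and nitrogen; in the 2-furyl member, `C[C:4]#[C:1]c1ccco1`, it stands next to oxygen; in the 3-furyl member, `C[C:4]#[C:1]c1ccoc1`, one ring carbon lies between it and the oxygen. C4 bears its methyl group in all five.

Do the three ring-bearing members share a barrier, and do the two with a saturated carbon share one? Only numbers can say, and numbers need a convention: unless something else is named, an energy here is an electronic energy at ωB97M-V/def2-TZVP on geometries from B3LYP-D3(BJ)/def2-SVP in the gas phase and a barrier is counted from the complex of the two partners. How high is each climb, then? The calculation ranks the five, in rising order of the barrier in electronic energy above the complex of the two partners at ωB97M-V/def2-TZVP//B3LYP-D3(BJ)/def2-SVP in the gas phase: the difluoromethyl member, 9.8 kcal/mol, and the oxazol-2-yl member, 9.9 kcal/mol, about the same; the 2-furyl member, 11.4 kcal/mol, and the 3-furyl member, 11.6 kcal/mol, about the same; the cyanomethyl member, 13.1 kcal/mol. The series spans a range of 3.3 kcal/mol between the lowest and the highest value of the barrier in electronic energy above the complex of the two partners at ωB97M-V/def2-TZVP//B3LYP-D3(BJ)/def2-SVP in the gas phase in the series.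

Barriers alone name no companion quantity. Each candidate has to be examined on its own, and a second convention comes in here: the bond orders are of Wiberg's kind, in the IAO basis and the charges are IAO charges, at B3LYP-D3(BJ)/def2-SVP. How far has the step come at its saddle point? The transition state is early in all five members. One word for all five separates no member from another. The distances have to be read bond by bond.

How far apart do C8 and C1 stand at the saddle point? The optimised structures line up, in rising order of the length of C8-C1 at the transition state: the cyanomethyl member, 2.51 Å, and the difluoromethyl member, 2.52 Å, about the same; the 2-furyl member, 2.66 Å, and the 3-furyl member, 2.66 Å, and the oxazol-2-yl member, 2.67 Å, about the same. Does the C8-C1 distance go along with the barrier?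

Among the five members, in three of the five pairs that differ in both, the lower barrier in electronic energy above the complex of the two partners at ωB97M-V/def2-TZVP//B3LYP-D3(BJ)/def2-SVP in the gas phase goes with the longer C8-C1 distance at the transition state, in the other two with the shorter: the two do not go one way together; in three further pairs the barrier differs though that distance does not.

The other new bond is C9-C4. What length does it have at the saddle point? The same structures give, in rising order of the length of C9-C4 at the transition state: the 3-furyl member, 2.21 Å, and the 2-furyl member, 2.23 Å, and the oxazol-2-yl member, 2.23 Å, about the same; the cyanomethyl member, 2.28 Å, and the difluoromethyl member, 2.31 Å, about the same. Does the C9-C4 distance go along with the barrier?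

Among the five members, in three of the five pairs that differ in both, the lower barrier in electronic energy above the complex of the two partners at ωB97M-V/def2-TZVP//B3LYP-D3(BJ)/def2-SVP in the gas phase goes with the shorter C9-C4 distance at the transition state, in the other two with the longer: the two do not go one way together; in three further pairs the barrier differs though that distance does not.

Charges are the next thing to check. What charge does C1, the atom bearing the varied group, carry at the saddle point of each member? The calculation arranges them, in rising order of the charge on C1 at the transition state: the difluoromethyl member, -0.14 e; the 2-furyl member, -0.10 e, and the oxazol-2-yl member, -0.10 e, and the cyanomethyl member, -0.09 e, and the 3-furyl member, -0.08 e, about the same. Its neighbour C4 can be read as well, and it carries a charge of -0.06 e on C4 at the transition state of the cyanomethyl member, beside a charge of -0.02 e on C4 at the transition state of the oxazol-2-yl member.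

One quantity is still open: the energy between the two ends of the path, from the separate bonds of the start to the closed ring. Its values come out, in rising order of the reaction energy in electronic energy between the minima at the two ends of the path at ωB97M-V/def2-TZVP//B3LYP-D3(BJ)/def2-SVP in the gas phase: the oxazol-2-yl member, -69.6 kcal/mol; the 2-furyl member, -66.6 kcal/mol, and the difluoromethyl member, -65.9 kcal/mol, about the same; the 3-furyl member, -64.7 kcal/mol, and the cyanomethyl member, -64.5 kcal/mol, about the same. Does the reaction energy go along with the barrier here?

Among the five members, in every pair that differs in both, the lower barrier in electronic energy above the complex of the two partners at ωB97M-V/def2-TZVP//B3LYP-D3(BJ)/def2-SVP in the gas phase goes with the lower reaction energy between the minima at the two ends of the path; in two further pairs the barrier differs though the reaction energy does not.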